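Question: for the ring-forming addition `C[Si](C)(C)[CH:6]=[N+:4]=[N-:8].COC[CH:3]=[CH2:2]>>COC[C@H:3]1[N:8]=[N:4][C@H:6]([Si](C)(C)C)[CH2:2]1`, how does the computed barrier differ from one level of theory to another when all structures are kept as optimised at one level?

Answer. Begin with the groups around the reacting atoms. In `C[Si](C)(C)[CH:6]=[N+:4]=[N-:8]`, C6 carries a trimethylsilyl group and one hydrogen, and it is joined to N4, which bears the formal positive charge. N8 is the terminal nitrogen and bears the formal negative charge. In `COC[CH:3]=[CH2:2]`, C2 is an unsubstituted methylene end, while C3 carries the methoxymethyl group. The product `COC[C@H:3]1[N:8]=[N:4][C@H:6]([Si](C)(C)C)[CH2:2]1` is a five-membered ring as drawn, with the silyl group on C6 and the methoxymethyl group on C3. To get there, C6-C2 forms and N8-C3 forms. The double bond C6-N4 drops to a single bond, and C2-C3 drops to a single bond as well. At the saddle point the reacting atoms form a ring of five atoms. The saddle point and the minima on both sides were optimised at B3LYP-D3(BJ)/def2-SVP in the gas phase; every other level is a single point on those structures.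

Two things are open. What does going from the level of the optimisation to each of the others do to the barrier? How high is the barrier at each of them?

A convention comes in ahead of any energy: energies are given in electronic energy at B3LYP-D3(BJ)/def2-SVP in the gas phase, unless something else is named, and a barrier is counted from the separated molecules.

The shifts are taken by name, starting with the level that shares the name of the optimisation. In electronic energy in the gas phase, the change from B3LYP-D3(BJ)/def2-SVP to B3LYP/def2-SVP//B3LYP-D3(BJ)/def2-SVP raises the barrier, counted from the separated molecules, by 9.0 kcal/mol. Next comes the Minnesota level: in electronic energy in the gas phase, the change from B3LYP-D3(BJ)/def2-SVP to M06-2X/def2-TZVP//B3LYP-D3(BJ)/def2-SVP raises the barrier, counted from the separated molecules, by 6.0 kcal/mol. For the third level, in electronic energy in the gas phase, the change from B3LYP-D3(BJ)/def2-SVP to PBE0-D3(BJ)/def2-TZVP//B3LYP-D3(BJ)/def2-SVP raises the barrier, counted from the separated molecules, by 1.4 kcal/mol. Two range-separated levels remain. In electronic energy in the gas phase, the change from B3LYP-D3(BJ)/def2-SVP to ωB97M-V/def2-TZVP//B3LYP-D3(BJ)/def2-SVP raises the barrier, counted from the separated molecules, by 4.4 kcal/mol. In electronic energy in the gas phase, the change from B3LYP-D3(BJ)/def2-SVP to ωB97X-D/def2-SVP//B3LYP-D3(BJ)/def2-SVP raises the barrier, counted from the separated molecules, by 3.4 kcal/mol.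

Now the barriers themselves, in the same order: on the geometries optimised at B3LYP-D3(BJ)/def2-SVP, the saddle point's and those of the minima on both sides, the barrier in electronic energy above the separated molecules in the gas phase comes to 12.9 kcal/mol at B3LYP-D3(BJ)/def2-SVP, 22.0 kcal/mol at B3LYP/def2-SVP, 18.9 kcal/mol at M06-2X/def2-TZVP, 14.3 kcal/mol at PBE0-D3(BJ)/def2-TZVP, 17.3 kcal/mol at ωB97M-V/def2-TZVP and 16.3 kcal/mol at ωB97X-D/def2-SVP.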